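How high is the barrier of this step, and what does its transition state look like?

Let us begin with what the forecaster could see, and what it could not. It could see the structures, the bonds that change, the level and the medium, and it could see no number from the calculation. Here is the reaction as drawn: `F[CH:2](F)[C:1](=[O:5])[N-:6][Br:3]>>F[CH:2](F)[N:6]=[C:1]=[O:5].[Br-:3]`. As drawn, from left to right, this step is a Hofmann rearrangement of an N-haloamide anion to an isocyanate and a halide ion.

Read the left side atom by atom. C1 carries O5, N6 and C2, and C2 carries two fluorines and a hydrogen. N6 bears the formal negative charge and the bromine Br3. On the right, C2 stands on N6, C1 sits between N6 and O5, and Br3 is a free bromide ion. So C2-N6 forms, C2-C1 breaks and N6-Br3 breaks, while C1-N6 rises to a double bond.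

Now follow the forecaster's reasoning. The forecaster reasoned that C2 would move with its bonding pair toward N6 as bromide departs. It reasoned that the two fluorines would make the difluoromethyl group a reluctant migrator, so the barrier should be higher than for a simple alkyl analogue. It argued that the push of electrons from oxygen and nitrogen toward the bromine should work against this. It also argued that strong solvation of the leaving bromide should keep the barrier from becoming prohibitive.

For the geometry, the forecaster pictured C2 bridged between C1 and N6. It reasoned that a poor migrator would demand more bond reorganization before the saddle point, so C2-C1 should be clearly stretched. The forming bond C2-N6 should be somewhat longer, in a roughly symmetric bridge. The transition state should then lie in the central region of the path, neither reactant-like nor product-like.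

Now we can turn to the calculation. For the energies, what follows is free energy (harmonic, 1 M) at ωB97M-V/def2-TZVP on geometries from B3LYP-D3(BJ)/ma-def2-SVP (with p functions on hydrogen) in a conductor-like polarizable continuum model of water wherever nothing else is named, with each barrier counted from the reactant at its lowest located minimum; the geometries were optimised in that medium too. From end to end the step carries a reaction energy of -45.5 kcal/mol in free energy (harmonic, 1 M) between the separate, relaxed molecules of the two sides at ωB97M-V/def2-TZVP//B3LYP-D3(BJ)/ma-def2-SVP (with p functions on hydrogen) in a conductor-like polarizable continuum model of water. The way there passes a barrier in free energy (harmonic, 1 M) above the reactant at its lowest located minimum at ωB97M-V/def2-TZVP//B3LYP-D3(BJ)/ma-def2-SVP (with p functions on hydrogen) in a conductor-like polarizable continuum model of water that comes to 24.1 kcal/mol. The blind forecast of 25.0 kcal/mol for the barrier in free energy (harmonic, 1 M) above the reactant at its lowest located minimum at ωB97M-V/def2-TZVP//B3LYP-D3(BJ)/ma-def2-SVP (with p functions on hydrogen) in a conductor-like polarizable continuum model of water came out 0.9 kcal/mol too high, which counts as a hit.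

Next comes the saddle point itself, and here the bond orders are of Wiberg's kind, in the IAO basis and the charges are IAO charges, at B3LYP-D3(BJ)/ma-def2-SVP (with p functions on hydrogen). The new bond has C2-N6 at 2.07 Å at the transition state, on its way to C2-N6 at 1.40 Å at the product end of the path. The blind forecast of 2.05 Å for C2-N6 at the transition state came out 0.02 Å too short, which counts as a hit. The bond that C2 leaves runs from C2-C1 at 1.55 Å at the reactant end of the path to C2-C1 at 1.85 Å at the transition state. The forecast of 1.95 Å for C2-C1 came out 0.10 Å too long, which counts as a hit. The bond to bromine runs from N6-Br3 at 1.93 Å at the reactant end of the path to N6-Br3 at 2.56 Å at the transition state.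

Look at the charges on the leaving atom next, which are -0.05 e on Br3 at the reactant end of the path and -0.69 e on Br3 at the transition state. For the nitrogen the pair is -0.56 e on N6 at the reactant end of the path and -0.35 e on N6 at the transition state.

How far has each bond come? The saddle point has a C2-N6 bond order of 0.28, a C2-C1 bond order of 0.44 and an N6-Br3 bond order of 0.31. Around C1 it has a C1-N6 bond order of 1.78 and an O5-C1 bond order of 1.68. C2-N6 stands at 24% of its change in bond order. C2-C1 stands at 51% of its change in bond order. N6-Br3 stands at 66% of its change in bond order. Along the path C2-C1 changes before C2-N6, and along the path C2-N6 lags behind N6-Br3. The path has a single stage. On average the three forming and breaking bonds stand at 47% of their change in bond order at the transition state. The blind forecast that the transition state would be central holds: the saddle point is central.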